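The reaction as drawn is `C[C@@H:8]1[CH:5]=[C:3](c2ccccc2Cl)[CH2:6][C:2](=O)[O:4]1>>C/[CH:8]=[CH:5]\[C:3](c1ccccc1Cl)=[CH2:6].O=[C:2]=[O:4]`.

The ring on the left has six members and holds an ester group: C2 is the carbonyl carbon, and O4 is the ring oxygen bonded to it. O4 is also bonded to C8, which carries a methyl group and a hydrogen. C2 is also bonded to C6, a methylene, and C6 is bonded to C3, which carries a chlorophenyl group. C3 and C5 share the ring's carbon-carbon double bond, and C5 is bonded to C8.

Which bonds have to change to reach the right-hand side? C6-C2 breaks and C8-O4 breaks, so the ring opens and C2 leaves with its two oxygens. O4-C2 rises to a double bond. C6-C3 rises to a double bond, C5-C8 rises to a double bond, and C3-C5 drops to a single bond. The methyl group stays on C8, and the chlorophenyl group stays on C3. As drawn, from left to right, this step is a retro-hetero-Diels-Alder loss of carbon dioxide from a 3,6-dihydro-2-pyranone to a diene.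

At which level was the saddle point of this step located? Its structure and the minima on both sides were optimised at B3LYP-D3(BJ)/def2-SVP, and M06-2X/def2-TZVP and ωB97M-V/def2-TZVP enter as single points on those geometries. How much does the barrier differ from level to level, and how high is it at each one? Energies are given in electronic energy at B3LYP-D3(BJ)/def2-SVP in the gas phase, unless something else is named, and a barrier is counted from the reactant at its lowest located minimum.

What does going to M06-2X/def2-TZVP do to the barrier? In electronic energy in the gas phase, the change from B3LYP-D3(BJ)/def2-SVP to M06-2X/def2-TZVP//B3LYP-D3(BJ)/def2-SVP raises the barrier, counted from the reactant at its lowest located minimum, by 8.0 kcal/mol.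

And going to ωB97M-V/def2-TZVP? In electronic energy in the gas phase, the change from B3LYP-D3(BJ)/def2-SVP to ωB97M-V/def2-TZVP//B3LYP-D3(BJ)/def2-SVP raises the barrier, counted from the reactant at its lowest located minimum, by 7.1 kcal/mol.

With the shifts settled, how high does the saddle point stand? Keeping the structures of the saddle point and of the minima on both sides as B3LYP-D3(BJ)/def2-SVP gave them, the barrier in electronic energy above the reactant at its lowest located minimum in the gas phase is 40.3 kcal/mol at B3LYP-D3(BJ)/def2-SVP, 48.4 kcal/mol at M06-2X/def2-TZVP and 47.4 kcal/mol at ωB97M-V/def2-TZVP.

What remains is the energy between the two ends of the step, the ring on the left and, on the right, the diene `C=C(/C=C\C)c1ccccc1Cl` with carbon dioxide beside it. How does that energy read at each level? Between the two sides, the calculation finds a 5.7 kcal/mol reaction energy in electronic energy between the separate, relaxed molecules of the two sides at B3LYP-D3(BJ)/def2-SVP in the gas phase. Next stands a 5.2 kcal/mol reaction energy in electronic energy between the separate, relaxed molecules of the two sides at M06-2X/def2-TZVP//B3LYP-D3(BJ)/def2-SVP in the gas phase. Last comes a 5.8 kcal/mol reaction energy in electronic energy between the separate, relaxed molecules of the two sides at ωB97M-V/def2-TZVP//B3LYP-D3(BJ)/def2-SVP in the gas phase.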